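What happens in this step, and how high is its barrier? Let us read it from the drawing. In `COC[C:7]#[N+:9][CH-:4]/[CH:6]=[N:5]/C>>COC[c:7]1[n:5](C)[cH:6][cH:4][n:9]1`, C7 bears a methoxymethyl group and N5 a methyl group. As drawn, from left to right, this step is a ring closure of a C-imidoyl nitrile ylide to an imidazole. The reactant is an open chain. C7 is triple-bonded to N9, which carries the formal positive charge. N9 is joined to C4, a carbon with one hydrogen and the formal negative charge, and C4 is joined to C6, a carbon with one hydrogen that is double-bonded to N5. The new bond is C7-N5, which closes a five-membered ring. C6-N5 drops to a single bond, C4-C6 rises to a double bond, and C7-N9 drops to a double bond. The product carries no formal charges, and N5 now bears three carbons. Gas phase, electronic energies, barriers from the reactant at its lowest located minimum; the geometries come from B3LYP-D3(BJ)/def2-SVP. Between B3LYP/def2-SVP and B3LYP-D3(BJ)/def2-SVP this step's barrier moves by -1.1 kcal/mol: from 4.7 kcal/mol to 3.6 kcal/mol. Of its class 77 steps are computed alike: for them that move has a median of -1.0 kcal/mol, and eight of ten lie between -1.4 kcal/mol and -0.4 kcal/mol: this step lies inside that span. On a next step computed alike the B3LYP/def2-SVP barrier and the class's median together estimate the barrier that B3LYP-D3(BJ)/def2-SVP would give, allowance 0.6 kcal/mol: for eight of ten or more of the counted steps the allowance was enough. Left as they are, this step's two barriers are 1.1 kcal/mol apart; adding the median gives 3.7 kcal/mol and leaves 0.1 kcal/mol: within the allowance. The 77 steps counted include this step.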